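Take the reaction as drawn: `COC(=O)c1ccc([C@H:5]2[CH:2]=[CH:7][CH2:3][S@@:9](=O)[O:6]2)cc1>>COC(=O)c1ccc(/[CH:5]=[CH:2]/[CH:7]=[CH2:3])cc1.O=[S:9]=[O:6]`. Two bonds have to break, C3-S9 and C5-O6, and between atoms that start out unbonded nothing has to be made. As drawn, from left to right, this step is a retro-hetero-Diels-Alder loss of sulfur dioxide from a sultine to a diene.

Walk round the reactant with me and keep the labels in view. The ring has six atoms: C5, C2, C7, C3, S9 and O6, in that order, with O6 bonded back to C5. C5 carries a hydrogen and the benzene ring, which has a methyl ester group at its para position. C2 and C7 share the one double bond of the ring. C3 is a methylene carbon joined to S9, and S9 carries a second oxygen outside the ring.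

Now read the right-hand side. You see a chain of four carbons, C5, C2, C7 and C3, attached to the same benzene ring, and a separate molecule made of S9, O6 and the other oxygen. Compare it with the ring, bond by bond. C2-C5 rises to a double bond. C3-C7 rises to a double bond. C7-C2 drops to a single bond. O6-S9 rises to a double bond.

You want two things from the calculation: a place for the transition state on the path and a height for the barrier. Two conventions come along. Note that what follows is electronic energy at B3LYP-D3(BJ)/def2-SVP in the gas phase wherever nothing else is named, with each barrier counted from the minimum at the reactant end of the path. Note too that charges are IAO charges and bond orders are Wiberg bond orders in the IAO basis.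

Where does the transition state lie? The transition state comes at 40% of the stretch of the path in which the bonds change, and judged by how far the bond changes have come, the transition state is central.

Look now at the pair C3 and S9 and the pair C5 and O6: how long are the two breaking bonds at that point? 40% into the stretch of the path in which the bonds change, the electronic energy at B3LYP-D3(BJ)/def2-SVP in the gas phase stands at 16.5 kcal/mol above the minimum at the reactant end of the path; C3-S9 is 2.18 Å long (bond order 0.48), C5-O6 is 1.96 Å long (0.40).

How high is the barrier itself? The calculation gives a barrier of 16.5 kcal/mol in electronic energy above the minimum at the reactant end of the path at B3LYP-D3(BJ)/def2-SVP in the gas phase. Right beside it stands a barrier of 19.9 kcal/mol in electronic energy above the minimum at the reactant end of the path at ωB97M-V/def2-TZVP//B3LYP-D3(BJ)/def2-SVP in the gas phase. Along the path the bonds change in one stage.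

Now stay with the same atoms, C3 and S9, C5 and O6, on the far side of the transition state. 99% into the stretch of the path in which the bonds change, the electronic energy at B3LYP-D3(BJ)/def2-SVP in the gas phase stands at 6.5 kcal/mol above the minimum at the reactant end of the path; C3-S9 is 2.78 Å long (bond order 0.09), C5-O6 is 2.57 Å long (0.05). At 99% of that stretch the path is not yet at its end: the energy there lies 2.3 kcal/mol above the minimum at the product end of the path. The whole step carries a 4.2 kcal/mol reaction energy in electronic energy between the minima at the two ends of the path at B3LYP-D3(BJ)/def2-SVP in the gas phase.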